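What changes in this molecule when it closes, and how far is its barrier corrected?

Begin with the groups on the drawing, a tert-butyl group at one end of the chain and a phenyl group at the other: `CC(C)(C)[C:7](=[O:6])[N-:3][N+:2]#[C:9]c1ccccc1>>CC(C)(C)[c:7]1[o:6][c:9](-c2ccccc2)[n:2][n:3]1`.

The step drawn here, read from left to right, is a ring closure of an N-acyl nitrile imine to a 1,3,4-oxadiazole.

On the left stands one open-chain molecule. Its tert-butyl group is bonded to C7, the carbonyl carbon, and C7 carries O6 through a double bond. C7 is also bonded to N3, which bears a formal negative charge and has two neighbours, C7 and N2. N2 bears a formal positive charge and is joined to C9 by a triple bond, and C9 carries the phenyl group. Read along the chain, the atoms run O6, C7, N3, N2, C9. O6 has one neighbour, C7, and C9 has two, N2 and the phenyl carbon. The two ends of that run are the atoms to watch.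

Now go through the bonds one at a time. C9-O6 forms, and it is the one new bond of the step. C7-O6 drops to a single bond. N3-C7 rises to a double bond, with the product ring written in localised double bonds. C9-N2, a triple bond on the left, drops to a double bond. The link between the two nitrogens is drawn the same on both sides, and the drawing shows nothing breaking.

What is new on the right is a five-membered ring, with O6 between C7 and C9 and with N3 and N2 as its other two members. C7 now bears O6, N3 and the tert-butyl group, C9 bears O6, N2 and the phenyl group, and the drawing shows no formal charge on N3 or N2.

In this class one molecule passes through the saddle point; level, geometries and harmonic frequencies: B3LYP-D3(BJ)/def2-SVP; an ideal gas, 298.15 K, 1 atm; barriers count from the reactant at its lowest located minimum. Added here are the changes in zero-point energy and thermal enthalpy and the entropy term, which is minus the temperature times the change in entropy. 6.4 kcal/mol in electronic energy, 7.0 kcal/mol in free energy: a correction of +0.6 kcal/mol. One molecule keeps its translation and nearly all its rotation: the entropy term alone comes to +1.6 kcal/mol. 97 reactions counted for the class: a median correction of +0.8 kcal/mol, four in five between +0.4 kcal/mol and +1.4 kcal/mol; here it lies inside that range. For a further reaction of the class: its electronic barrier plus 0.8 kcal/mol, margin 0.6 kcal/mol: enough in at least four of five counted reactions. Here: 7.2 kcal/mol by the sum, 7.0 kcal/mol by the calculation: 0.2 kcal/mol apart, inside the margin.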